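The forecaster's first thought on seeing `FC(F)(F)C(F)(F)[C:8](/[CH:3]=[CH:5]\[CH:9]=[CH2:4])=[O:1]` next to `FC(F)(F)C(F)(F)[C:8]1=[CH:3][CH:5]=[CH:9][CH2:4][O:1]1` is that this should be a thermal ring closure of a dienone running over six electrons. We can read the frame for that off the drawing ourselves. The chain goes O1, C8, C3, C5, C9, C4, and the product is a six-membered ring with O1 as a ring atom. C4-O1 forms. The pentafluoroethyl group stays on C8 on both sides of the arrow.

Let us go through the reasoning on the barrier. The forecaster reasoned that the cis arrangement at the central double bond would spare the molecule any isomerisation. It expected that only the carbonyl group and the terminal vinyl group would have to turn until the two ends approach. The forecaster thought that closures of this family should come cheaply, since bond making and the shift of the double bonds would run jointly. It reasoned that the oxygen version should be easier than the all-carbon one, because the new bond would be polar and the oxygen would need little rehybridisation. The forecaster argued that the fluorinated group should pull density from the carbonyl group and so trim the barrier against an alkyl ketone. It assumed that the lowest reactant minimum would be an extended conformer, so that a conformational cost should come on top of the intrinsic climb.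

Now the geometry. The forecaster pictured the two ends still well apart at the saddle point, since bond formation should trail the reorganisation of the double bonds. It judged that the ring's double bonds would be only partly shifted there, so it guessed a central transition state.

Let us turn to the calculation, geometry before energy. The saddle point is characterised by a single imaginary frequency of 464i cm-1. For the new bond, the optimised structure has a C4-O1 distance of 1.98 Å at the transition state, to be set beside a C4-O1 distance of 1.44 Å at the product end of the path. On that distance, the blind forecast of 2.05 Å for C4-O1 at the transition state was 0.07 Å too long, which counts as a hit.

Next we ask what the chain is doing at that point, and here we need a convention: the bond orders are of Wiberg's kind, in the IAO basis and the charges are IAO charges, at B3LYP-D3(BJ)/def2-SVP. The new contact shows a bond order of 0.38 for C4-O1 at the transition state, and the carbonyl bond next to it has a bond order of 1.51 for C8-O1. Along the carbon chain we find a bond order of 1.33 for C3-C8, a bond order of 1.39 for C5-C3 and a bond order of 1.44 for C9-C5. The terminal bond carries a bond order of 1.42 for C4-C9. As for the course of the path, along the path the bonds change in one stage.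

The charges at the two ends come in pairs. We start with C4 with a charge of -0.22 e at the reactant end of the path and arrive at C4 with a charge of -0.10 e at the transition state. At the other end there is O1 with a charge of -0.39 e at the reactant end of the path and then O1 with a charge of -0.37 e at the transition state.

How far along is the new bond, then? In the calculation, C4-O1 has covered 37% of the way to its product bond order. The blind forecast that the transition state would be central does not hold: the transition state is early.

That leaves the energies, and one more convention goes on the board: the level is B3LYP-D3(BJ)/def2-TZVP//B3LYP-D3(BJ)/def2-SVP in the gas phase and the energies are given in electronic energy, unless something else is named; a barrier is counted from the reactant at its lowest located minimum. The two sides of the arrow are separated by a reaction energy in electronic energy between the separate, relaxed molecules of the two sides at B3LYP-D3(BJ)/def2-TZVP//B3LYP-D3(BJ)/def2-SVP in the gas phase that comes to 0.3 kcal/mol. For the medium we have two checks. With acetonitrile, going from the gas phase to the SMD (solvation model based on density) continuum model of acetonitrile at B3LYP-D3(BJ)/def2-SVP, in electronic energy, moves the barrier, counted from the reactant at its lowest located minimum, by 0.1 kcal/mol, which counts as about the same. With toluene, going from the gas phase to the SMD (solvation model based on density) continuum model of toluene at B3LYP-D3(BJ)/def2-SVP, in electronic energy, moves the barrier, counted from the reactant at its lowest located minimum, by 0.1 kcal/mol, which counts as about the same. Another functional on the same geometry gives a barrier in electronic energy above the reactant at its lowest located minimum at M06-2X/6-31G(d)//B3LYP-D3(BJ)/def2-SVP in the gas phase that comes to 22.2 kcal/mol. The climb we actually asked about is a barrier in electronic energy above the reactant at its lowest located minimum at B3LYP-D3(BJ)/def2-TZVP//B3LYP-D3(BJ)/def2-SVP in the gas phase that comes to 21.2 kcal/mol. Concerning this height, the blind forecast of 23.0 kcal/mol for the barrier in electronic energy above the reactant at its lowest located minimum at B3LYP-D3(BJ)/def2-TZVP//B3LYP-D3(BJ)/def2-SVP in the gas phase was 1.8 kcal/mol too high, which counts as a hit. On the same geometries the more reliable ωB97M-V/def2-TZVP gives this step a reaction energy of -4.6 kcal/mol. In electronic energy the step is therefore downhill, not uphill.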